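Which bonds change in the rearrangement `C[C:5](=[CH2:1])[CH2:7][S:9][C:6]#[N:4]>>C[C:5]([CH2:1][N:4]=[C:6]=[S:9])=[CH2:7]`, and what barrier does the calculation give for it?

The N4-C1 bond has to form and the S9-C7 bond has to break. That makes one bond made and one bond lost; everything else in the step is a change of bond order along the atoms between them.

Start with the reactant. C5 carries a methyl group and stands between two methylene carbons: it is joined to C1 by a double bond and to C7 by a single bond. C7 is bonded to S9, S9 is bonded to C6, and C6 carries a triple bond to N4. This is a thiocyanate group, held on the allylic carbon through sulfur, with N4 as its terminal atom.

Now the product. N4 is bonded to C1, and N4, C6 and S9 are drawn with two cumulated double bonds. This is an isothiocyanate group, held on the allylic carbon through nitrogen, with S9 as its terminal atom. C5 still carries the methyl group, and its double bond now runs to C7.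

Four bonds therefore change order. C6-S9 rises to a double bond. N4-C6 drops to a double bond. C7-C5 rises to a double bond. C5-C1 drops to a single bond. The two methylene carbons trade roles: C7 begins bonded to sulfur and ends in the double bond, while C1 begins in the double bond and ends bonded to nitrogen. The methyl group on C5 keeps all its bonds.

The drawn reactant and product are both open chains and have the same atoms. At the saddle point the reacting atoms form a ring of six, running N4, C6, S9, C7, C5, C1 and back to N4.

How high is the barrier to reach that saddle point?

Each number in a solvent rests on single points at the gas-phase geometries, in electronic energy at B3LYP-D3(BJ)/def2-SVP, and is set against the gas phase; the barrier is counted from the minimum at the reactant end of the path; up to 0.5 kcal/mol counts as about the same.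

The calculation gives this step a barrier of 19.3 kcal/mol in the gas phase.

The conductor-like model raises the barrier by 0.6 kcal/mol in acetonitrile and raises it by 0.3 kcal/mol in toluene: the second counts as about the same as in the gas phase.

SMD lowers the barrier by 0.7 kcal/mol in acetonitrile and lowers it by 0.9 kcal/mol in toluene.

The two continuum models part most for acetonitrile: SMD gives a barrier 1.3 kcal/mol lower than the conductor-like model.

By charge is meant the IAO charge.

The labelled atoms are N4, C6, S9, C7, C5 and C1 as drawn: at them N4-C1 forms, S9-C7 breaks, C6-S9 and C7-C5 rise to double bonds, N4-C6 drops to a double bond and C5-C1 drops to a single bond.

Signs aside, the labelled atoms bear 0.41 e less charge at the transition state than at the reactant end of the path.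

In every 100 steps computed alike whose labelled atoms bear over 0.10 e less charge, signs aside, at the transition state, acetonitrile in the conductor-like model lowers the barrier in 31, raises it in 31 and leaves it about the same in 38: this step belongs to the 31 with the higher barrier; in SMD acetonitrile lowers this step's barrier. B3LYP-D3(BJ)/def2-SVP puts this step's gas-phase barrier too low: on the same geometries ωB97M-V/def2-TZVP gives 27.4 kcal/mol.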